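`C[C:5](=[CH2:7])[C-:1](C1CC1)[N+:8](C)=[CH2:6]`

Which bonds have to be made and broken at C6 and C7 in `C[C:5](=[CH2:7])[C-:1](C1CC1)[N+:8](C)=[CH2:6]>>C[C:5]1=[C:1](C2CC2)[N:8](C)[CH2:6][CH2:7]1`?

The step drawn here, read from left to right, is a 1,5-electrocyclisation of a C-vinyl azomethine ylide.

C6-C7 forms, and it is the new bond of the product, joining two methylene ends. No bond is gone from the drawing altogether. N8-C6 drops to a single bond, C5-C7 drops to a single bond, and C1-C5 rises to a double bond.

What is the molecule on the left? The reactant `[CH2:7]=[C:5](C)[C-:1](C1CC1)[N+:8](=[CH2:6])C` is an open chain whose backbone runs C7, C5, C1, N8, C6. C1 carries the formal negative charge and a cyclopropyl group. N8 carries the formal positive charge and a methyl group. C5 carries a methyl group, and neither C1 nor C5 has a hydrogen.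

What is the molecule on the right? The product `C[C:5]1=[C:1](C2CC2)[N:8](C)[CH2:6][CH2:7]1` has no formal charges. Its ring has five members, one of them a nitrogen. C6 and C7 are neighbouring methylene groups of that ring, C6 bonded to N8 and C7 bonded to C5. N8 has three single bonds, to C1, to C6 and to its methyl group.

A reaction energy is the difference between the reactant and the product, each at its lowest located minimum; the energies are electronic, in the gas phase; one set of geometries, optimised at B3LYP-D3(BJ)/def2-SVP, serves both levels.

The reaction energy of this step is -43.6 kcal/mol at B3LYP-D3(BJ)/def2-SVP, -40.7 kcal/mol at B3LYP-D3(BJ)/def2-TZVP: the reaction energy shifts by +2.9 kcal/mol.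

Over 169 counted steps of this class, the shift has its median at +2.8 kcal/mol; +2.3 kcal/mol to +3.8 kcal/mol holds eight of ten; this step is among those counted and lies inside that span.

Given a further step of the class, the class's rule gives that step's reaction energy at B3LYP-D3(BJ)/def2-TZVP as the one at B3LYP-D3(BJ)/def2-SVP plus 2.8 kcal/mol, give or take 1.0 kcal/mol (how far that span reaches from its median); the margin is on the shift between the two levels alone, not on how accurate either level is.

This step by the rule: -43.6 kcal/mol plus 2.8 kcal/mol comes to -40.8 kcal/mol, against -40.7 kcal/mol at B3LYP-D3(BJ)/def2-TZVP; the difference, 0.1 kcal/mol, is inside the margin; taken over unchanged, the value at B3LYP-D3(BJ)/def2-SVP would lie 2.9 kcal/mol from the one at B3LYP-D3(BJ)/def2-TZVP.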